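`CO[CH:1]=[C:2]=O.CC(C)[C:3](C)=[C:4]=O`

A methoxy group and a hydrogen sit on C1 of `CO[CH:1]=[C:2]=O`, and the cumulated chain of that ketene runs from C1 through C2 to its oxygen. C3 of `CC(C)[C:3](C)=[C:4]=O` carries a methyl and an isopropyl group, and its chain runs through C4 to the oxygen on that carbon. The other side of the step is `CO[C@H:1]1[C:2](=O)[C@:3](C)(C(C)C)[C:4]1=O`. As drawn, from left to right, this step is a [2+2] cycloaddition of two ketenes to a cyclobutane-1,3-dione.

Two open-chain molecules stand on the left and one molecule with a four-membered carbocycle stands on the right. The new bonds are both carbon-carbon bonds. C1-C4 forms between the methoxy-bearing carbon of one ketene and the carbonyl carbon of the other. C2-C3 forms between the carbonyl carbon of the methoxy ketene and the carbon of the other ketene that bears the methyl and isopropyl groups. No sigma bond is lost: C1-C2 drops to a single bond, and C3-C4 drops to a single bond. In the product, C2 and C4 are the ketone carbons, each bonded to both C1 and C3. C1 and C3 are drawn as stereocentres with a specified configuration.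

A reaction energy is the difference between the separate, relaxed molecules of the two sides; the comparison is of electronic energies in the gas phase; both levels are run on one set of geometries, from B3LYP-D3(BJ)/def2-SVP. The reaction energy of this step is -28.9 kcal/mol at B3LYP/def2-SVP, -36.5 kcal/mol at B3LYP-D3(BJ)/def2-SVP: the reaction energy shifts by -7.6 kcal/mol. Among the 52 steps counted for this class, the shift has a median of -7.3 kcal/mol, eight of ten from -7.9 kcal/mol to -5.2 kcal/mol; this step is among those counted and lies inside that span. For a further step of this class, take 7.3 kcal/mol off its reaction energy at B3LYP/def2-SVP to estimate the one at B3LYP-D3(BJ)/def2-SVP, give or take 2.1 kcal/mol, that span's farthest reach from its median; it is the shift's spread that the margin measures: how near either level comes to the true value is another matter. On this step: -28.9 kcal/mol less 7.3 kcal/mol gives -36.2 kcal/mol, where B3LYP-D3(BJ)/def2-SVP gives -36.5 kcal/mol; the difference, 0.3 kcal/mol, is inside the margin.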